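`CC(=O)[N-:1][N+:6](C)=[CH2:2].N#C[CH:8]=[CH2:4]>>CC(=O)[N:1]1[N:6](C)[CH2:2][CH2:4][C@H:8]1C#N`

`CC(=O)[N-:1][N+:6](C)=[CH2:2].C[CH:8]=[CH2:4]>>CC(=O)[N:1]1[N:6](C)[CH2:2][CH2:4][C@@H:8]1C`

As drawn, from left to right, either reaction is a 1,3-dipolar cycloaddition of an azomethine imine to an alkene.

Same in both: the azomethine imine, with its atoms numbered alike. N1 carries the negative charge as drawn and an acetyl group. N6 carries the positive charge and a methyl group, and it is double-bonded to the methylene carbon C2. So the three-atom unit runs N1, N6, C2, with N6 in the middle. The partner in each case is a terminal alkene: C4 is the methylene end, C8 the end that carries one hydrogen and the substituent. Bond changes, identical for both: C2-C4 forms and N1-C8 forms. C2-N6 drops to a single bond, and C4-C8 drops to a single bond. Nothing is drawn as breaking outright. The one change is the group on C8. The cyano member has a cyano group there, on acrylonitrile; the methyl member has a methyl group there, on propene. That group sits directly on C8, an atom that takes on a new bond. Products: each is a neutral saturated five-membered ring, running N1, N6, C2, C4, C8, with the acetyl group on N1 and the methyl group on N6. C8 is now a stereocentre, holding the cyano group in the cyano member's product and the methyl group in the methyl member's.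

A barrier means, for both members, the height above the separated molecules; no structure is optimised anew for either level: the geometries are those of B3LYP-D3(BJ)/def2-SVP; the kind of energy and the medium stay the same throughout: electronic energy, in the gas phase; a gap is called only where it is larger than 1.0 kcal/mol. The members are compared by their endo transition states, and the exo ones are left out.

The cyano member comes to a barrier of 8.1 kcal/mol at M06-2X/def2-TZVP, the methyl member to one of 12.9 kcal/mol: the two lie 4.8 kcal/mol apart, and the cyano member has the lower barrier.

At ωB97M-V/def2-TZVP the calculation gives 8.3 kcal/mol for the cyano member and 12.7 kcal/mol for the methyl member, a gap of 4.4 kcal/mol with the cyano member as the lower.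

The change from M06-2X/def2-TZVP to ωB97M-V/def2-TZVP moves the cyano member's barrier by +0.2 kcal/mol and the methyl member's by -0.2 kcal/mol; with its sign, as the methyl member's barrier less the cyano member's, the gap reads +4.8 kcal/mol and then +4.4 kcal/mol: a move of 0.4 kcal/mol.

Taking the counted pairs of the class together, 242 pairs of 267 reactions, barriers move by 0.7 kcal/mol in the median, gaps by 0.2 kcal/mol, each taken without its sign; in eight of ten pairs the gap moves by 0.4 kcal/mol at most; taken over the 189 pairs whose gap is called at M06-2X/def2-TZVP: the same order at ωB97M-V/def2-TZVP in 182, the other order in none, too close to call in 7; this pair is one of those counted.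

With a further pair of the class in view, what the gap is at M06-2X/def2-TZVP serves as the estimate at ωB97M-V/def2-TZVP, and eight of ten stay within 0.4 kcal/mol of that; the barriers themselves move at least twice as far: 0.7 kcal/mol in the median against 0.2 kcal/mol; what is counted is what the change of level does to a pair's gap, not the error of either level.

Worked on this pair: a move of 0.4 kcal/mol, within the allowance of 0.4 kcal/mol; and the order stands: the lower barrier is the cyano member's at M06-2X/def2-TZVP and at ωB97M-V/def2-TZVP.

How often such an estimate holds was counted on some computed cases of the class; for further cases it may hold less often.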